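`C[C:6]1=[CH:5][C@@:2]2(CO)[N:4]=[N:8][C@@H:10]1[N:7]=[N:1]2>>C[c:6]1[cH:10][n:8][n:4][c:2](CO)[cH:5]1.[N:7]#[N:1]`

`COC(=O)C[C@:2]12[N:4]=[N:8][C@H:10]([N:7]=[N:1]1)[C:6](C)=[CH:5]2>>COC(=O)C[c:2]1[n:4][n:8][cH:10][c:6](C)[cH:5]1.[N:7]#[N:1]`

One class holds both reactions shown: taken from left to right as drawn, either one is a retro-Diels-Alder loss of dinitrogen from the bicyclic adduct of an azine and an alkyne.

The single change between the two structures is the group on C2: a hydroxymethyl group in the hydroxymethyl member, a (methoxycarbonyl)methyl group in the (methoxycarbonyl)methyl member. On the left-hand side of each reaction stands one bicyclic molecule. Its bridgeheads, C2 and C10, are joined by three bridges of two atoms each: N1 and N7, N4 and N8, C5 and C6, each pair drawn with a double bond. On the right-hand side stand two molecules: a six-membered aromatic ring of C2, C5, C6, C10, N8 and N4, and dinitrogen, made of N1 and N7. Two bonds break, C2-N1 and N7-C10, and no bond joins a new pair of atoms. N1-N7 rises to a triple bond. C2-N4, C2-C5, C10-N8 and C10-C6, drawn single on the left-hand side, gain double-bond character as bonds of the ring. N8-N4 and C5-C6, drawn double on the left-hand side, are aromatic ring bonds on the right-hand side. The changed group sits on C2, an atom whose bonds change. On the left-hand side C2 is a bridgehead bonded to N1, N4 and C5; on the right-hand side it is a ring carbon between N4 and C5. In each member a methylene carbon of the group is the atom bonded to C2.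

Gas phase and electronic energy are common to the four reaction energies; both reaction energies are defined alike: the difference between the separate, relaxed molecules of the two sides, with the left-hand side subtracted; lower means further towards the negative; at 1.0 kcal/mol or less apart, two reaction energies are too close to call; the four numbers rest on the structures optimised at B3LYP-D3(BJ)/def2-SVP. At M06-2X/def2-TZVP the reaction energy of the hydroxymethyl member is -62.1 kcal/mol and that of the (methoxycarbonyl)methyl member -63.7 kcal/mol, so that the (methoxycarbonyl)methyl member lies 1.6 kcal/mol lower. The reaction energies at ωB97M-V/def2-TZVP are -60.3 kcal/mol (the hydroxymethyl member) and -61.6 kcal/mol (the (methoxycarbonyl)methyl member): a difference of 1.3 kcal/mol, and the (methoxycarbonyl)methyl member lies lower. Subtracting the hydroxymethyl member's reaction energy from the (methoxycarbonyl)methyl member's gives the energy of a formal exchange: the (methoxycarbonyl)methyl member's reaction forwards, the hydroxymethyl member's backwards. Between M06-2X/def2-TZVP and ωB97M-V/def2-TZVP the shifts in reaction energy are +1.8 kcal/mol for the hydroxymethyl member, +2.1 kcal/mol for the (methoxycarbonyl)methyl member; the difference reads -1.6 kcal/mol at M06-2X/def2-TZVP and -1.3 kcal/mol at ωB97M-V/def2-TZVP and so changes by 0.3 kcal/mol. The count for this class covers 53 pairs built from 42 reactions: this change of level shifts a reaction energy by 2.0 kcal/mol and the difference within a pair by 0.1 kcal/mol, median sizes; in eight pairs out of ten the difference changes by at most 0.3 kcal/mol; a lower member is named at M06-2X/def2-TZVP in 29 pairs; at ωB97M-V/def2-TZVP that member stays lower in 28, gives way in none, and the call is too close in 1; this pair is one of the pairs counted for the class. If a further pair from the class is to be judged, no correction is applied: the difference at M06-2X/def2-TZVP is taken over at ωB97M-V/def2-TZVP, and eight times out of ten that misses by 0.3 kcal/mol or less; of the 29 ranked pairs the ranking survives in 28; single reaction energies are shifted at least twice as much, 2.0 kcal/mol against 0.1 kcal/mol in the median; agreement between the two settings is counted; the accuracy of either level is a separate matter. Held against that rule, this pair's difference changes by 0.3 kcal/mol, within the rule's 0.3 kcal/mol; at M06-2X/def2-TZVP as at ωB97M-V/def2-TZVP, the lower reaction energy belongs to the (methoxycarbonyl)methyl member.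

How often such an estimate holds was counted on some computed cases of the class; for further cases it may hold less often.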